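Which bonds change when this dienylketene closes its ring, and where along the path does the transition state lie?

The drawing settles the bonds to be made and broken: `C[C:4](/[CH:8]=[C:1](/C1OCCO1)[CH:2]=[CH2:6])=[C:7]=O>>C[C:4]1=[CH:8][C:1](C2OCCO2)=[CH:2][CH2:6][C:7]1=O`. One bond has to be made, C7-C6, and no bond has to be broken outright. Read the carbon chain of the reactant, `[CH2:6]=[CH:2]/[C:1](=[CH:8]\[C:4](C)=[C:7]=O)C1OCCO1`, from one end to the other: C7, C4, C8, C1, C2, C6. C7 is the ketene carbon, double-bonded to its oxygen and to C4, and C4 carries the methyl group. C8 and C2 each hold one hydrogen, C1 carries the ring with two oxygens, and C6 is a methylene end, double-bonded to C2. Joining the two ends of that chain closes the ring. The product, `CC1=CC(C2OCCO2)=CCC1=O`, has a six-membered carbocycle, and the ring with two oxygens stands alike on both sides of the arrow.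

The other drawn bonds of the chain change too. C7-C4 drops to a single bond, and C4-C8 rises to a double bond. C8-C1 drops to a single bond, C1-C2 rises to a double bond, and C2-C6 drops to a single bond. In the product, C7 is a ketone carbon, still double-bonded to its oxygen, and C6 is a methylene bonded to C2 and C7. C4 keeps its methyl group, C1 keeps the ring with two oxygens, and C8 and C2 keep their hydrogens. The new ring holds C7, C4, C8, C1, C2 and C6.

As drawn, from left to right, this step is a six-electron ring closure of a dienylketene to a cyclohexa-2,4-dienone.

Two conventions belong here. Energies are given in electronic energy at B3LYP-D3(BJ)/def2-SVP in the gas phase, unless something else is named, and a barrier is counted from the minimum at the reactant end of the path. The bond orders are of Wiberg's kind, in the IAO basis and the charges are IAO charges.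

Now take the path from the reactant end, and keep your eye on the pair C7 and C6. In the calculation, at 2% of the stretch of the path in which the bonds change the electronic energy at B3LYP-D3(BJ)/def2-SVP in the gas phase is 3.0 kcal/mol above the minimum at the reactant end of the path, with C7-C6 at 2.61 Å (bond order 0.07).

Where does the transition state lie? The transition state comes at 39% of the stretch of the path in which the bonds change.

How high does it stand? The climb comes out as a barrier of 6.6 kcal/mol in electronic energy above the minimum at the reactant end of the path at B3LYP-D3(BJ)/def2-SVP in the gas phase. Beside it stands a barrier of 10.0 kcal/mol in electronic energy above the minimum at the reactant end of the path at ωB97M-V/def2-TZVP//B3LYP-D3(BJ)/def2-SVP in the gas phase.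

How far has the bond change come there? Judged by how far the bond change has come at the transition state, 26% (under 40% early, over 60% late), the transition state is early; the per cent of the stretch says where it lies on the way, which is another measure. The path has a single stage.

At what point is C7-C6 midway through its change? C7-C6 reaches half of its change at 56% of the stretch of the path in which the bonds change.

Turn again to C7-C6. At 73% of the stretch of the path in which the bonds change the electronic energy at B3LYP-D3(BJ)/def2-SVP in the gas phase is 6.4 kcal/mol below the minimum at the reactant end of the path, with C7-C6 at 1.87 Å (bond order 0.74). The point at 73% of that stretch is not the path's end: its energy stands 27.6 kcal/mol above the minimum at the product end of the path. The step has a -34.0 kcal/mol reaction energy in electronic energy between the minima at the two ends of the path at B3LYP-D3(BJ)/def2-SVP in the gas phase.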